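`C/[CH:4]=[C:2](/C(N)=O)[N:6]=[CH2:8]`

C4-C8 forms. That is the one new bond I have to make, and nothing breaks outright. I start from `C/[CH:4]=[C:2](/C(N)=O)[N:6]=[CH2:8]`. C4 is the alkene carbon that carries the methyl group. C2 is its partner and carries the amide group and N6. N6 is tied to the methylene end C8. So the chain runs C4, C2, N6, C8, and I join its two ends.

Now the rest of the bookkeeping. C4-C2 drops to a single bond. C2-N6 rises to a double bond. C8-N6 drops to a single bond. That gives me `C[CH:4]1[CH2:8][N:6]=[C:2]1C(N)=O`, with the methyl group still on C4 and the amide group still on C2. At the saddle point the reacting atoms form a ring of four atoms, the same four I just walked through.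

The saddle point and the minima on both sides were optimised at B3LYP-D3(BJ)/def2-SVP. Every other level is a single point on those geometries. What do I want to know? How high is the climb? How much does that number move when the level changes? And what does the closure cost or return overall?

I need a convention for that: energies are given in electronic energy at B3LYP-D3(BJ)/def2-SVP in the gas phase, unless something else is named, and a barrier is counted from the minimum at the reactant end of the path.

Barriers come next in my reasoning. The calculation gives this: with the saddle point and the minima on both sides kept as optimised at B3LYP-D3(BJ)/def2-SVP, the barrier in electronic energy above the minimum at the reactant end of the path in the gas phase comes to 44.3 kcal/mol at B3LYP-D3(BJ)/def2-SVP, 44.1 kcal/mol at B3LYP/def2-SVP and 43.1 kcal/mol at ωB97M-V/def2-TZVP.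

Next the reaction energies, taken in that order of levels. For the geometry's own level the calculation gives a reaction energy of 6.1 kcal/mol in electronic energy between the minima at the two ends of the path at B3LYP-D3(BJ)/def2-SVP in the gas phase. The next level yields a reaction energy of 5.3 kcal/mol in electronic energy between the minima at the two ends of the path at B3LYP/def2-SVP//B3LYP-D3(BJ)/def2-SVP in the gas phase. The third yields a reaction energy of 1.5 kcal/mol in electronic energy between the minima at the two ends of the path at ωB97M-V/def2-TZVP//B3LYP-D3(BJ)/def2-SVP in the gas phase.

Now I turn to the shifts of the barrier against the geometry's own level. According to the calculation, going from B3LYP-D3(BJ)/def2-SVP to B3LYP/def2-SVP//B3LYP-D3(BJ)/def2-SVP, in electronic energy in the gas phase, moves the barrier, counted from the minimum at the reactant end of the path, by 0.2 kcal/mol, which counts as about the same. For the remaining level, going from B3LYP-D3(BJ)/def2-SVP to ωB97M-V/def2-TZVP//B3LYP-D3(BJ)/def2-SVP, in electronic energy in the gas phase, lowers the barrier, counted from the minimum at the reactant end of the path, by 1.2 kcal/mol.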